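`[H]/N=C(\C[C:6](C)([NH2:2])[CH3:8])[CH:3]=[O:1]`

Which bonds have to be made and broken between C8, C3, O1, H2, C6 and N2 in `[H]/N=C(\C[C:6](C)([NH2:2])[CH3:8])[CH:3]=[O:1]>>[H]/N=C(\C/[C:6](C)=[N:2]/[H])[CH:3]([OH:1])[CH3:8]`?

A carbon-carbon bond forms, a hydrogen-oxygen bond forms, a carbon-carbon bond breaks, a hydrogen-nitrogen bond breaks, a carbon-nitrogen single bond becomes a double bond and a carbon-oxygen double bond becomes a single bond: this pattern the step shares with the other members of its class, steps that start from one molecule, all from a public data set, all recomputed alike. In the steps of one class the same bonds change and the same ones share an atom; the members have at most 10 non-hydrogen atoms.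

Start with the reactant, which you can read as one open chain. Its imine carbon, with one hydrogen on the imine nitrogen, is joined to the aldehyde carbon C3, and C3 carries one hydrogen and the double bond to O1. On the imine carbon's other side, a methylene group leads to C6. What sits at C6? You find that methylene group, an unlabelled methyl group, the methyl group C8 and the amino nitrogen N2, which carries H2 and one hydrogen besides.

Where does C8 go? C6-C8 breaks and C8-C3 forms, so the methyl group passes from C6 to the aldehyde carbon. And H2? N2-H2 breaks and O1-H2 forms, so H2 passes from nitrogen to oxygen. C6-N2 rises to a double bond, and C3-O1 drops to a single bond. At the saddle point, the reacting atoms form a ring of six atoms.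

What is new in the product? C3 is now an alcohol carbon bearing the hydroxyl group O1-H2, the methyl group C8 and one hydrogen. C6 is a new imine carbon, and its nitrogen N2 bears one hydrogen.

Both barriers are electronic energies in the gas phase, counted from the minimum at the reactant end of the path, on geometries from B3LYP-D3(BJ)/def2-SVP. Between M06-2X/def2-TZVP and ωB97M-V/def2-TZVP this step's barrier moves by +0.2 kcal/mol: from 65.4 kcal/mol to 65.6 kcal/mol. Of its class 60 steps are computed alike: for them that move has a median of +0.2 kcal/mol, and eight of ten lie between -0.9 kcal/mol and +2.9 kcal/mol: this step lies inside that span. The class's median move is small, +0.2 kcal/mol, so it is the allowance that counts; take the barrier at M06-2X/def2-TZVP of a next step computed alike and add the median of its class; the barrier at ωB97M-V/def2-TZVP should lie within 2.7 kcal/mol of that: the sum lay that near in eight of ten or more of the steps counted. For this step the sum of 65.4 kcal/mol and the median is 65.6 kcal/mol; the barrier at ωB97M-V/def2-TZVP is 65.6 kcal/mol, 0.0 kcal/mol away, within the allowance; without the median the distance is 0.2 kcal/mol. This step is itself among the 60 steps counted.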